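Which groups sit on the reacting atoms in `Clc1ccc([C:6]#[N+:3][S-:4])cc1.CC(C)(C)[C:1]#[CH:8]>>CC(C)(C)[c:1]1[c:6](-c2ccc(Cl)cc2)[n:3][s:4][cH:8]1`? C6 carries a para-chlorophenyl ring, with the chlorine opposite the point of attachment. C1 carries a tert-butyl group, and C8 carries one hydrogen.

The step drawn here, read from left to right, is a 1,3-dipolar cycloaddition of a nitrile sulfide to an alkyne.

What are the two molecules on the left? The nitrile sulfide `[S-:4][N+:3]#[C:6]c1ccc(Cl)cc1` is a chain of C6, N3 and S4, with a triple bond between C6 and N3, a formal positive charge on N3 and a formal negative charge on S4. The alkyne `[CH:8]#[C:1]C(C)(C)C` is tert-butylacetylene, with a triple bond between C1 and C8 at the end of the molecule.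

What stands on the right? The product `CC(C)(C)c1csnc1-c1ccc(Cl)cc1` is an isothiazole, a five-membered ring with sulfur and nitrogen as neighbours and with no formal charges.

Which bonds are new? Two bonds form. C6-C1 joins the carbon bearing the para-chlorophenyl ring to the carbon bearing the tert-butyl group. S4-C8 joins the sulfur to the carbon bearing the hydrogen. The ring atoms then run C1, C6, N3, S4, C8, and the tert-butyl and para-chlorophenyl groups stand on neighbouring ring carbons.

Which bonds are gone? The drawing cuts no connection between two atoms. C6-N3 and C1-C8, drawn triple on the left, are drawn as ring bonds on the right.

One set of geometries, optimised at B3LYP-D3(BJ)/def2-SVP, serves both levels; electronic energies in the gas phase are used throughout; reaction energies are differences between the separate, relaxed molecules of the two sides.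

For this step the calculation gives a reaction energy of -73.8 kcal/mol at B3LYP-D3(BJ)/def2-SVP and of -71.0 kcal/mol at B3LYP-D3(BJ)/def2-TZVP; the shift is +2.8 kcal/mol.

Over 396 counted steps of this class, the median shift is +3.0 kcal/mol and eight of ten fall between +1.8 kcal/mol and +4.3 kcal/mol; this step, one of those counted, lies inside that span.

For a further step in this class, add 3.0 kcal/mol to the value at B3LYP-D3(BJ)/def2-SVP, and the result estimates its reaction energy at B3LYP-D3(BJ)/def2-TZVP, usually to within 1.3 kcal/mol, that span's farthest reach from its median; the margin tells how well the one level can stand in for the other in this class, not how accurate either is.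

This step by the rule: -73.8 kcal/mol plus 3.0 kcal/mol comes to -70.8 kcal/mol; the calculation at B3LYP-D3(BJ)/def2-TZVP has -71.0 kcal/mol, 0.2 kcal/mol away, inside the margin.

How often such an estimate holds was counted on some computed cases of the class; for further cases it may hold less often.

On the same geometries the more reliable ωB97M-V/def2-TZVP gives this step a reaction energy of -81.7 kcal/mol.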